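Which bonds have to be made and broken in `C[C:1]#[N+:3][C-:7](C1CCCC1)[C:6](C)=[O:5]>>C[c:1]1[n:3][c:7](C2CCCC2)[c:6](C)[o:5]1`, and what barrier does this step have?

The step drawn here, read from left to right, is a ring closure of a C-acyl nitrile ylide to an oxazole.

One bond has to be made, C1-O5, and no bond is broken outright. In the reactant, C1 carries a methyl group and is joined by a triple bond to N3, which bears the formal positive charge. N3 is bonded to C7, which bears the formal negative charge. C7 also carries a cyclopentyl group and an acetyl group, whose carbonyl carbon is C6, with its own methyl group and a double bond to O5. The new C1-O5 bond joins the two ends of this chain. Written with localised bonds, C1-N3 becomes a double bond, C6-O5 drops to a single bond and C7-C6 rises to a double bond. The product is a five-membered ring of O5, C1, N3, C7 and C6 with no formal charges, carrying methyl groups on C1 and C6 and the cyclopentyl group on C7.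

Gas phase, electronic energies, barriers from the reactant at its lowest located minimum; the geometries come from B3LYP-D3(BJ)/def2-SVP. At B3LYP-D3(BJ)/def2-SVP this step's barrier is 4.5 kcal/mol, at ωB97M-V/def2-TZVP 3.2 kcal/mol: a move by -1.3 kcal/mol. The moves of 53 steps computed alike in its class have the median -1.0 kcal/mol; the middle eight tenths reach from -2.0 kcal/mol to -0.1 kcal/mol: this step lies inside that span. On a next step computed alike the B3LYP-D3(BJ)/def2-SVP barrier and the class's median together estimate the barrier that ωB97M-V/def2-TZVP would give, allowance 1.0 kcal/mol: eight of ten or more of the counted steps lay inside. With no median added, this step's two barriers, 4.5 kcal/mol and 3.2 kcal/mol, are 1.3 kcal/mol apart; once the median is added the distance is 0.3 kcal/mol (the sum: 3.5 kcal/mol): within the allowance. The 53 steps counted include this step.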